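Question: for the shift that turns `CC1=CC2(C)C(=O)CC2O1` into `CC1=CC2(C)OC1CC2=O`, how high is the climb, how long are the two partial bonds at the saddle point, and where on the way does that point lie?

The forecaster could see the two drawn structures, the list of bonds that change, and the level and medium of the planned calculation. It could see no energy, no distance and no bond order. With labels the step reads `C[C:3]1=[CH:6][C:9]2(C)C(C[C:4]2=O)O1>>C[C:3]12OC(C[C:4]1=O)[C:9](C)=[CH:6]2`. In the reactant the carbonyl carbon C4 is bonded to the quaternary carbon C9. C9 carries a methyl group and is joined to C6. C6 is drawn with a double bond to C3, and C3 carries the ring oxygen and the other methyl group. C4-C9 breaks and C3-C4 forms. C3-C6 drops to a single bond, and C9-C6 rises to a double bond. The carbonyl carbon therefore moves from one end of a chain of three carbons to the other end, and the reacting atoms form a ring of four atoms at the transition state.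

The forecaster reasoned that a shift of this kind across a three-carbon unit is intrinsically difficult, and it expected a high barrier on that ground. It thought that the four-membered ketone ring would make C4-C9 easier to loosen. It argued that the ring oxygen on C3 could steady positive character on the three-carbon unit, while the carbonyl group on C4 could take up electron density. The methyl groups on C3 and C9 were expected to help in the same direction. The forecaster concluded that these features should pull the barrier down somewhat from the level of a reluctant shift. For the geometry it pictured the migrating carbon bridging the three-carbon unit, so that both partial bonds should be long and close to one another in length. It expected the breaking bond to be slightly the shorter of the two, since the opening of the small ring would let that bond loosen before the new bond is committed. The saddle point should then lie roughly midway between the two ends.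

Now the geometry of the optimised structures. The bond to be given up begins with a C4-C9 distance of 1.54 Å at the reactant end of the path. At the saddle point the optimised structure shows a C4-C9 distance of 2.10 Å at the transition state. For this bond, the forecast of 2.15 Å for C4-C9 came out 0.05 Å too long, which counts as a hit. The new contact is found with a C3-C4 distance of 2.28 Å, on the way to a C3-C4 distance of 1.56 Å at the product end of the path. The blind forecast of 2.25 Å for C3-C4 at the transition state came out 0.03 Å too short, which counts as a hit.

The motion across the saddle point has a single imaginary frequency of 547i cm-1. A word on terms comes next: by bond order is meant the Wiberg bond order in the IAO basis, by charge the IAO charge, at B3LYP-D3(BJ)/def2-SVP. By that count C4-C9 has made 65% of its change in bond order at the transition state, whereas C3-C4 has made 26% of its change in bond order. For the pair, the two forming and breaking bonds have made 45% of their change in bond order on average. On the place of the saddle point along the way, the blind forecast that the transition state would be central holds: the transition state is central.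

That leaves the energy, and the convention is this: what follows is electronic energy at ωB97M-V/def2-TZVP on geometries from B3LYP-D3(BJ)/def2-SVP in the gas phase wherever nothing else is named, with each barrier counted from the minimum at the reactant end of the path. The two ends of the path are separated by a -3.9 kcal/mol reaction energy in electronic energy between the minima at the two ends of the path at ωB97M-V/def2-TZVP//B3LYP-D3(BJ)/def2-SVP in the gas phase. The calculation finds a barrier in electronic energy above the minimum at the reactant end of the path at ωB97M-V/def2-TZVP//B3LYP-D3(BJ)/def2-SVP in the gas phase that comes to 57.4 kcal/mol. As to the height of the climb, the blind forecast of 35.0 kcal/mol for the barrier in electronic energy above the minimum at the reactant end of the path at ωB97M-V/def2-TZVP//B3LYP-D3(BJ)/def2-SVP in the gas phase came out 22.4 kcal/mol too low.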